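Question: for the step `C/[C:5](C1OCCO1)=[S+:6]\[O-:4].C[CH:7]=[CH2:8]>>C[C@@:5]1(C2OCCO2)[S:6][O:4][CH2:8][C@H:7]1C`, name the bonds that have to change, then follow the path from the reactant end to the product end and say where the transition state lies and how the new bonds change.

Two bonds form: C5-C7 and O4-C8. C5-S6 drops to a single bond, and C7-C8 drops to a single bond.

Now the partners. In `C/[C:5](=[S+:6]\[O-:4])C1OCCO1`, C5 carries a methyl group and a ring with two oxygens, and it is double-bonded to S6. S6 bears the formal positive charge, and O4, bonded to S6, bears the formal negative charge. In `[CH2:8]=[CH:7]C`, C7 carries the methyl group and C8 is the methylene end. C5 joins C7 and O4 joins C8, so a new five-membered ring closes in `C[C@@H:7]1[CH2:8][O:4][S:6][C@@:5]1(C)C1OCCO1`. Around that ring, C5 is bonded to S6, S6 to O4, O4 to C8, C8 to C7, and C7 back to C5. The formal charges on S6 and O4 are gone there. The ring with two oxygens stands on C5 on both sides of the arrow and takes no part in the drawn change. C5 and C7 are both stereocentres in the product as drawn.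

The step drawn here, read from left to right, is a 1,3-dipolar cycloaddition of a sulfine (a thiocarbonyl oxide) to an alkene. The reacting atoms form a ring of five atoms at the transition state, and with methyl as the reference group on the alkene, this path is the exo one.

For the energies that come, unless something else is named, an energy here is an electronic energy at B3LYP-D3(BJ)/def2-SVP in the gas phase, and a barrier is counted from the complex of the two partners. By bond order is meant the Wiberg bond order in the IAO basis.

Where does the transition state lie? The transition state lies at 47% of the stretch of the path in which the bonds change. Judged by how far the bond changes have come, the transition state is early.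

How high is the climb to it? The step has to cross a barrier of 22.2 kcal/mol in electronic energy above the complex of the two partners at B3LYP-D3(BJ)/def2-SVP in the gas phase. Beside it stands a barrier of 31.1 kcal/mol in electronic energy above the complex of the two partners at ωB97M-V/def2-TZVP//B3LYP-D3(BJ)/def2-SVP in the gas phase.

Look now at the pairs C5 and C7, O4 and C8: at 51% of the stretch of the path in which the bonds change the electronic energy at B3LYP-D3(BJ)/def2-SVP in the gas phase is 22.0 kcal/mol above the complex of the two partners, with C5-C7 at 2.20 Å (bond order 0.43), O4-C8 at 2.12 Å (0.40).

Do C5-C7 and O4-C8 change together or one after the other? Along the path C5-C7 and O4-C8 change together. C5-C7 and O4-C8 are about equally far along at the transition state. C5-C7 is half changed at 54% of the stretch of the path in which the bonds change, and O4-C8 is half changed at 56% of that stretch. Along the path the bonds change in one stage.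

The same two pairs of atoms once more, C5 and C7, O4 and C8: at 97% of the stretch of the path in which the bonds change the electronic energy at B3LYP-D3(BJ)/def2-SVP in the gas phase is 17.1 kcal/mol below the complex of the two partners, with C5-C7 at 1.72 Å (bond order 0.91), O4-C8 at 1.59 Å (0.90).

The point at 97% of that stretch is not the path's end: its energy stands 15.0 kcal/mol above the minimum at the product end of the path. The calculation gives a -32.1 kcal/mol reaction energy in electronic energy between the minima at the two ends of the path at B3LYP-D3(BJ)/def2-SVP in the gas phase. Oxidised sulfur needs a larger basis than def2-SVP. On the same geometries the more reliable ωB97M-V/def2-TZVP gives this step a reaction energy of -27.1 kcal/mol.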